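The drawings settle a good deal before any number is needed. Both reactants, `C[C:1]1=[CH:5][O:6][C@@H:4]1OC(C)(C)C` and `C[C:1]1=[CH:5][O:6][C@H:4]1F`, are four-membered rings holding one oxygen, with a methyl group on the ring double bond. The one difference sits on C4: a tert-butoxy group in the tert-butoxy member, a fluorine in the fluoro member. O6-C4 breaks in both. The group under test stands on the atom that loses that bond. O6-C5 rises to a double bond, C1-C4 rises to a double bond, and C5-C1 drops to a single bond, giving `C/C(C=O)=C\OC(C)(C)C` and `C/C(C=O)=C\F`.

What can a group in that position do to the barrier? The structures offer only an expectation. The forecaster reasoned that C4 should become partly cationic as O6-C4 stretches. It expected a lone pair on the group to feed the empty orbital developing there. It reasoned that the oxygen of the tert-butoxy group would be a much better donor than fluorine. The forecaster thought that fluorine would hold its lone pairs tightly and pull against the cationic character at C4. The forecaster expected the tert-butoxy member to have the lower barrier, and it guessed that the gap would be meaningful.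

Unless something else is named, an energy here is an electronic energy at ωB97M-V/def2-TZVP on geometries from B3LYP-D3(BJ)/def2-SVP in the gas phase, and a barrier is counted from the reactant at its lowest located minimum. The blind forecast that the tert-butoxy member would have the lower barrier holds: the barrier in electronic energy above the reactant at its lowest located minimum at ωB97M-V/def2-TZVP//B3LYP-D3(BJ)/def2-SVP in the gas phase for the fluoro member, 23.7 kcal/mol, is higher than that for the tert-butoxy member, 14.2 kcal/mol. Now the size of the gap. The blind forecast of 4.0 kcal/mol for the gap by which the tert-butoxy member would lie below the other, both barriers taken in electronic energy above the reactant at its lowest located minimum at ωB97M-V/def2-TZVP//B3LYP-D3(BJ)/def2-SVP in the gas phase, came out 5.5 kcal/mol too small. What is the difference between the two barriers themselves? The barrier in electronic energy above the reactant at its lowest located minimum at ωB97M-V/def2-TZVP//B3LYP-D3(BJ)/def2-SVP in the gas phase of the fluoro member lies 9.5 kcal/mol above that of the tert-butoxy member.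

Next come the transition states. The bond to ask about is O6-C4, on the carbon that carries the group. By bond order is meant the Wiberg bond order in the IAO basis, at B3LYP-D3(BJ)/def2-SVP. How far has that bond travelled at the saddle point of each member? The share of its change in bond order that O6-C4 has made at the transition state of the tert-butoxy member, 52%, and that at the transition state of the fluoro member, 48%, are about the same. And where does each saddle point stand between reactant and product? The transition state is central in both members.

A careful reader will also want to know where each step ends. The reaction energy in electronic energy between the separate, relaxed molecules of the two sides at ωB97M-V/def2-TZVP//B3LYP-D3(BJ)/def2-SVP in the gas phase for the tert-butoxy member, -27.3 kcal/mol, is lower than that for the fluoro member, -23.4 kcal/mol. One last question remains: how do the two barriers look at the level used for the geometries? The barrier in electronic energy above the reactant at its lowest located minimum at B3LYP-D3(BJ)/def2-SVP in the gas phase for the fluoro member, 20.5 kcal/mol, is higher than that for the tert-butoxy member, 11.3 kcal/mol.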